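Notes to self on the ring opening of `C=[C:6]1[NH:4][CH:9]=[C:5]1C` to `[H]/[N:4]=[CH:9]/[C:5](C)=[C:6]=C`.

On seeing the structures, the forecaster thought of an opening of a four-membered ring at its carbon-nitrogen single bond. What the drawings show: in the reactant N4, C6, C5 and C9 make up the ring, C6 carries an exocyclic methylene group and C5 a methyl group. In the product the ring is gone. N4-C6 breaks. C5-C6 rises to a double bond, C5-C9 drops to a single bond, and C9-N4 rises to a double bond. C6 is then the middle carbon of an allene, and N4 sits in an imine.

For the barrier, the forecaster reasoned that the lone pair on nitrogen would help the stretching bond by donating toward C6. It thought the methyl group on C5 would give some stabilisation to the developing double bond beside it. The forecaster concluded that the barrier should lie at the low side of what it considered usual for four-ring openings.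

For the geometry, the forecaster pictured N4-C6 stretched beyond an ordinary single bond of its kind, but it thought the bond would not be gone. The new imine and allene pi systems were expected to be only partly developed. The forecaster judged that the transition state would be central between the two sides.

Bond orders (Wiberg, IAO basis) and IAO charges are ours, at B3LYP-D3(BJ)/def2-SVP on the geometries of the RGD1 data set. The saddle point and the energies are that set's own: electronic energies at B3LYP-D3/TZVP in the gas phase, each side as the set optimised it. The set assigned the saddle point to this reaction with a trained classifier, and it reports no path followed from it at a DFT level. In the set the step runs the other way round, from the side told here as the product; the barrier at the set's level is counted from the set's own energies of the saddle point and of the side told here as the reactant.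

Geometry before energies. The optimised saddle point has N4-C6 at 1.99 Å at the transition state. On that distance, the forecast of 2.05 Å for N4-C6 came out 0.06 Å too long, which counts as a hit.

Next question: how much bonding sits in the four reacting atoms at that geometry? The breaking bond appears as N4-C6 with a bond order of 0.54. Around the rest of the ring stand C5-C6 with a bond order of 1.39, C5-C9 with a bond order of 1.34 and C9-N4 with a bond order of 1.51. As a share of the change between the two sides, N4-C6 stands at 55% of its change in bond order. The blind forecast that the transition state would be central holds: the transition state is central.

Now the energies, thermodynamics side to begin with. The calculation finds a -11.2 kcal/mol reaction energy. Closing the ring again has to face a reverse barrier above the product that comes to 39.3 kcal/mol. For the opening itself the computed result is a barrier of 28.1 kcal/mol above the reactant. Worth remembering for calibration: the blind forecast of 31.0 kcal/mol for the barrier came out 2.9 kcal/mol too high.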